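Question: for the step `FC(F)[C:8]#[N+:5][S-:2].C[C:7](C)=[CH:6]c1ncco1>>C[C:7]1(C)[S:2][N:5]=[C:8](C(F)F)[C@H:6]1c1ncco1`, how high is the barrier, and how does the number depend on the kind of energy and the starting point of the count?

Answer: in `FC(F)[C:8]#[N+:5][S-:2]`, C8 carries the difluoromethyl group and is triple-bonded to N5, and N5 carries the terminal S2. In `C[C:7](C)=[CH:6]c1ncco1`, C7 carries two methyl groups, while C6 carries one hydrogen and the oxazole ring. C8-C6 and S2-C7 form. C8-N5 drops to a double bond and C6-C7 drops to a single bond. The product holds a five-membered ring.

The step drawn here, read from left to right, is a 1,3-dipolar cycloaddition of a nitrile sulfide to an alkene.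

The forecaster reasoned that the unstabilized dipole was highly reactive. It reasoned that the difluoromethyl group would make C8 more electrophilic and help keep the barrier down. The oxazole conjugation and the two methyl groups on C7 should nudge the barrier up slightly. The forecaster reasoned that pi electrons passing into sigma bonds would release a great deal of energy. The substituted alkene should trim that release a little.

For the numbers, barriers are counted from the separated molecules; unless something else is named they are given in electronic energy, in the gas phase, at ωB97M-V/def2-TZVP//B3LYP-D3(BJ)/def2-SVP. The calculation gives a 7.6 kcal/mol barrier in electronic energy above the separated molecules at ωB97M-V/def2-TZVP//B3LYP-D3(BJ)/def2-SVP in the gas phase.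

The blind forecast of 12.0 kcal/mol for the barrier in electronic energy above the separated molecules at ωB97M-V/def2-TZVP//B3LYP-D3(BJ)/def2-SVP in the gas phase lies 4.4 kcal/mol over the calculated value.

With zero-point energy included, the step has an 8.5 kcal/mol barrier in electronic energy with zero-point energy above the separated molecules at ωB97M-V/def2-TZVP//B3LYP-D3(BJ)/def2-SVP in the gas phase. The enthalpy entry is an 8.1 kcal/mol barrier in enthalpy above the separated molecules at ωB97M-V/def2-TZVP//B3LYP-D3(BJ)/def2-SVP in the gas phase. Free energy brings a 22.0 kcal/mol barrier in free energy (harmonic, 1 atm) above the separated molecules at ωB97M-V/def2-TZVP//B3LYP-D3(BJ)/def2-SVP in the gas phase. Treating the low modes after Grimme gives a 22.7 kcal/mol barrier in free energy (low modes after Grimme, 1 atm) above the separated molecules at ωB97M-V/def2-TZVP//B3LYP-D3(BJ)/def2-SVP in the gas phase.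

A standard state names the reference concentration at which every species is counted, and the molar standard state is the one used for dissolved species. On that footing the harmonic treatment gives a 20.1 kcal/mol barrier in free energy (harmonic, 1 M) above the separated molecules at ωB97M-V/def2-TZVP//B3LYP-D3(BJ)/def2-SVP in the gas phase. The Grimme treatment then gives a 20.8 kcal/mol barrier in free energy (low modes after Grimme, 1 M) above the separated molecules at ωB97M-V/def2-TZVP//B3LYP-D3(BJ)/def2-SVP in the gas phase.

The calculation also has a 16.3 kcal/mol barrier in electronic energy above the complex of the two partners at ωB97M-V/def2-TZVP//B3LYP-D3(BJ)/def2-SVP in the gas phase. The free-energy counterpart is an 18.8 kcal/mol barrier in free energy (harmonic, 1 atm) above the complex of the two partners at ωB97M-V/def2-TZVP//B3LYP-D3(BJ)/def2-SVP in the gas phase. Counted from the complex of the two partners the barrier in electronic energy at B3LYP-D3(BJ)/def2-SVP in the gas phase is 11.7 kcal/mol higher than counted from the separated molecules. The depth of the complex is no sharp number here: in a double-zeta basis close partners borrow each other's basis functions, and that lowers both the complex and the transition state by a few kcal/mol against the separated molecules.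

Now the end of the step. The smaller basis gives a reaction energy of -31.7 kcal/mol in electronic energy between the minima at the two ends of the path at B3LYP-D3(BJ)/def2-SVP in the gas phase. The path has a reaction energy of -45.1 kcal/mol in electronic energy between the minima at the two ends of the path at ωB97M-V/def2-TZVP//B3LYP-D3(BJ)/def2-SVP in the gas phase. The two sides have a reaction energy of -55.8 kcal/mol in electronic energy between the separate, relaxed molecules of the two sides at ωB97M-V/def2-TZVP//B3LYP-D3(BJ)/def2-SVP in the gas phase.

The blind forecast of -44.0 kcal/mol for the reaction energy in electronic energy between the separate, relaxed molecules of the two sides at ωB97M-V/def2-TZVP//B3LYP-D3(BJ)/def2-SVP in the gas phase lies 11.8 kcal/mol over the calculated value.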